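The forecaster in this case saw the structures, the bonds that change, the level, the medium and the questions put to it, and it saw no number of the calculation. The reaction as drawn is `C[c:8]1[n:7][n:2][cH:5][n:10][n:9]1.CC(C)C[CH:4]=[CH2:3]>>CC(C)C[C@@H:4]1[C@@H:5]2[N:2]=[N:7][C@@:8](C)([N:9]=[N:10]2)[CH2:3]1`. As drawn, from left to right, this step is a Diels-Alder reaction of an azine with an alkene. Partner A is `C[c:8]1[n:7][n:2][cH:5][n:10][n:9]1`, which bears N2, C5, N7, C8, N9 and N10, and partner B is `[CH2:3]=[CH:4]CC(C)C`, which bears C3 and C4.

The drawing alone settles a good deal. Partner A is a six-membered ring of four nitrogens and two carbons. C8 bears a methyl group and C5 bears a hydrogen, while N7 and N9 flank C8 and N2 and N10 flank C5. Partner B has a terminal methylene at C3, doubly bonded to C4, and C4 carries the isobutyl group. The two bonds that form, C8-C3 and C5-C4, join the opposite ring carbons through the two alkene carbons, so a two-carbon bridge spans the ring. In the drawn product N7-N2 and N9-N10 are double bonds, and C3-C4 is a single bond.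

What the structures leave open is how high the barrier stands and what the saddle point looks like. The forecaster reasoned that the ring would offer a very low-lying unoccupied orbital and that the alkene, with only its alkyl chain, would be a weak donor toward it. It expected the cost of bringing two molecules together to add to the electronic climb. The forecaster argued that open, unsubstituted C5 should carry the larger coefficient of the accepting orbital and that C5-C4 should be the more advanced bond. It reasoned that the methyl group on C8 would hinder approach and that C8-C3 would stay the longer forming bond. The forecaster pictured both distances as still remote from a single bond at the saddle point and concluded that the transition state would be central.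

Before the height of the barrier, a convention: energies are given in free energy (harmonic, 1 atm) at ωB97M-V/def2-TZVP//B3LYP-D3(BJ)/def2-SVP in the gas phase, unless something else is named, and a barrier is counted from the separated molecules. Keeping the structures of the saddle point and of the minima on both sides as B3LYP-D3(BJ)/def2-SVP gave them, the barrier in free energy (harmonic, 1 atm) above the separated molecules in the gas phase is 25.7 kcal/mol at B3LYP-D3(BJ)/def2-SVP, 29.0 kcal/mol at B3LYP-D3(BJ)/def2-TZVP, 29.0 kcal/mol at M06-2X/def2-TZVP, 31.6 kcal/mol at ωB97X-D/def2-TZVP and 29.5 kcal/mol at ωB97M-V/def2-TZVP. The blind forecast of 28.0 kcal/mol for the barrier in free energy (harmonic, 1 atm) above the separated molecules at ωB97M-V/def2-TZVP//B3LYP-D3(BJ)/def2-SVP in the gas phase came out 1.5 kcal/mol too low, which counts as a hit. The step as a whole carries a reaction energy in free energy (harmonic, 1 atm) between the separate, relaxed molecules of the two sides at ωB97M-V/def2-TZVP//B3LYP-D3(BJ)/def2-SVP in the gas phase that comes to -6.5 kcal/mol. On the orbitals of the two partners, the gap from the HOMO of partner A to the LUMO of partner B at B3LYP-D3(BJ)/def2-SVP, 6.8 eV, is larger than the gap from the HOMO of partner B to the LUMO of partner A at B3LYP-D3(BJ)/def2-SVP, 4.0 eV.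

The optimised saddle point has a single imaginary frequency of 430i cm-1. The bond from the methyl-bearing carbon comes next, with C8-C3 measuring 2.13 Å at the transition state. The forecast of 2.35 Å for C8-C3 came out 0.22 Å too long. The optimised structure also has C5-C4 measuring 2.16 Å. The forecast of 2.15 Å for C5-C4 came out 0.01 Å too short, which counts as a hit. For scale, the path ends with C8-C3 measuring 1.56 Å at the product end of the path and C5-C4 measuring 1.56 Å.

Distances are one measure of the saddle point, and electron sharing between atoms is another. Here bond orders are Wiberg bond orders in the IAO basis and charges are IAO charges, at B3LYP-D3(BJ)/def2-SVP. For the new bonds, the bond order of C8-C3 at the transition state, 0.38, and that of C5-C4, 0.35, are about the same. Around C8 the ring shows C8-N9 with a bond order of 1.20 at the transition state and C8-N7 with a bond order of 1.21. At C5 the ring shows N10-C5 with a bond order of 1.24 and N2-C5 with a bond order of 1.24. The nitrogen pairs stand at N9-N10 with a bond order of 1.61 and N7-N2 with a bond order of 1.60, and the alkene carbons show C3-C4 with a bond order of 1.49.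

The motion over the saddle point gives a further view: C8-C3 makes up 53% of the stretching of the two forming bonds in the imaginary mode, and C5-C4 makes up 47% of the stretching of the two forming bonds in the imaginary mode. Along the path the bonds change in one stage, and along the path C8-C3 and C5-C4 change together. C8-C3 stands at 40% of its change in bond order at the transition state, and C5-C4 stands at 38% of its change in bond order. On average the two forming bonds stand at 39% of their change in bond order. As for the position of the saddle point on the path, the blind forecast that the transition state would be central does not hold: the saddle point is early.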